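`CO[C@@:4]1(C(C)C)[CH:8]=[CH:3][C:6]1=O`

What sits on the reacting atoms? C4 carries a methoxy group and an isopropyl group, and it is bonded to the carbonyl carbon C6. C3 and C8 each carry one hydrogen. The reactant is a four-membered ring. The step as drawn is `CO[C@@:4]1(C(C)C)[CH:8]=[CH:3][C:6]1=O>>CO/[C:4](C(C)C)=[CH:8]\[CH:3]=[C:6]=O`. Reading the two sides, C6-C4 breaks, C6-C3 and C8-C4 each rise to a double bond, and C3-C8 drops to a single bond. The step drawn here, read from left to right, is an electrocyclic ring opening of a cyclobutenone to a vinylketene.

What can the structures alone say about the cost? The forecaster reasoned that the methoxy group would turn inward and the isopropyl group outward. It reasoned that the oxygen lone pair would repel the occupied orbital of the breaking bond. The forecaster expected a penalty on this path and a barrier above that of an unsubstituted cyclobutenone. The forecaster argued that the gain from opening the ring would be offset by turning a conjugated ketone into a ketene. It expected the step to end uphill.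

Before any energy means anything, its terms must be fixed: the level is ωB97M-V/def2-TZVP//B3LYP-D3(BJ)/def2-SVP in the gas phase and the energies are given in electronic energy, unless something else is named; a barrier is counted from the reactant at its lowest located minimum. How high is the saddle point, then? The calculation gives a 36.4 kcal/mol barrier in electronic energy above the reactant at its lowest located minimum at ωB97M-V/def2-TZVP//B3LYP-D3(BJ)/def2-SVP in the gas phase. On that height: the blind forecast of 32.0 kcal/mol for the barrier in electronic energy above the reactant at its lowest located minimum at ωB97M-V/def2-TZVP//B3LYP-D3(BJ)/def2-SVP in the gas phase lies 4.4 kcal/mol under the calculated value.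

Is that the only figure to ask about? Adding vibrations at their zero point leads to a 34.6 kcal/mol barrier in electronic energy with zero-point energy above the reactant at its lowest located minimum at ωB97M-V/def2-TZVP//B3LYP-D3(BJ)/def2-SVP in the gas phase. The enthalpy of activation is the enthalpy of the saddle point minus that of the reactant. Next comes a 34.6 kcal/mol barrier in enthalpy above the reactant at its lowest located minimum at ωB97M-V/def2-TZVP//B3LYP-D3(BJ)/def2-SVP in the gas phase. The harmonic treatment yields a 34.2 kcal/mol barrier in free energy (harmonic, 1 atm) above the reactant at its lowest located minimum at ωB97M-V/def2-TZVP//B3LYP-D3(BJ)/def2-SVP in the gas phase. What does the handling of low modes do? Grimme's treatment yields a 34.5 kcal/mol barrier in free energy (low modes after Grimme, 1 atm) above the reactant at its lowest located minimum at ωB97M-V/def2-TZVP//B3LYP-D3(BJ)/def2-SVP in the gas phase. And the standard state? The two treatments then stand at a 34.2 kcal/mol barrier in free energy (harmonic, 1 M) above the reactant at its lowest located minimum at ωB97M-V/def2-TZVP//B3LYP-D3(BJ)/def2-SVP in the gas phase and a 34.5 kcal/mol barrier in free energy (low modes after Grimme, 1 M) above the reactant at its lowest located minimum at ωB97M-V/def2-TZVP//B3LYP-D3(BJ)/def2-SVP in the gas phase.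

What do other functionals make of the same geometries? The barrier in electronic energy above the reactant at its lowest located minimum in the gas phase, always with the saddle point and the minima on both sides as optimised at B3LYP-D3(BJ)/def2-SVP, comes to 32.1 kcal/mol at B3LYP-D3(BJ)/def2-SVP, 35.6 kcal/mol at M06-2X/6-311+G(d,p), 35.2 kcal/mol at M06-2X/def2-TZVP, 37.3 kcal/mol at ωB97X-D/def2-SVP and 36.4 kcal/mol at ωB97M-V/def2-TZVP. How far does each stand from the level of the geometry? First, in electronic energy in the gas phase, the change from B3LYP-D3(BJ)/def2-SVP to M06-2X/6-311+G(d,p)//B3LYP-D3(BJ)/def2-SVP raises the barrier, counted from the reactant at its lowest located minimum, by 3.5 kcal/mol. Then, in electronic energy in the gas phase, the change from B3LYP-D3(BJ)/def2-SVP to M06-2X/def2-TZVP//B3LYP-D3(BJ)/def2-SVP raises the barrier, counted from the reactant at its lowest located minimum, by 3.2 kcal/mol. Finally, in electronic energy in the gas phase, the change from B3LYP-D3(BJ)/def2-SVP to ωB97X-D/def2-SVP//B3LYP-D3(BJ)/def2-SVP raises the barrier, counted from the reactant at its lowest located minimum, by 5.3 kcal/mol.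

What of a surrounding medium? Going from the gas phase to a conductor-like polarizable continuum model of toluene at B3LYP-D3(BJ)/def2-SVP, in electronic energy, moves the barrier, counted from the reactant at its lowest located minimum, by 0.4 kcal/mol, which counts as about the same, and going from the gas phase to the SMD (solvation model based on density) continuum model of toluene at B3LYP-D3(BJ)/def2-SVP, in electronic energy, moves the barrier, counted from the reactant at its lowest located minimum, by 0.5 kcal/mol, which counts as about the same. With the second solvent, going from the gas phase to a conductor-like polarizable continuum model of acetonitrile at B3LYP-D3(BJ)/def2-SVP, in electronic energy, moves the barrier, counted from the reactant at its lowest located minimum, by 0.8 kcal/mol, which counts as about the same, and going from the gas phase to the SMD (solvation model based on density) continuum model of acetonitrile at B3LYP-D3(BJ)/def2-SVP, in electronic energy, moves the barrier, counted from the reactant at its lowest located minimum, by 0.9 kcal/mol, which counts as about the same.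

Where does the step lead? The path ends with a reaction energy of -3.1 kcal/mol in electronic energy between the minima at the two ends of the path at ωB97M-V/def2-TZVP//B3LYP-D3(BJ)/def2-SVP in the gas phase. The geometry's own functional gives a reaction energy of -7.7 kcal/mol in electronic energy between the minima at the two ends of the path at B3LYP-D3(BJ)/def2-SVP in the gas phase. The calculation also finds a reaction energy of -5.0 kcal/mol in electronic energy between the separate, relaxed molecules of the two sides at ωB97M-V/def2-TZVP//B3LYP-D3(BJ)/def2-SVP in the gas phase. The blind forecast of 6.0 kcal/mol for the reaction energy in electronic energy between the separate, relaxed molecules of the two sides at ωB97M-V/def2-TZVP//B3LYP-D3(BJ)/def2-SVP in the gas phase lies 11.0 kcal/mol over the calculated value.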